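Frontier orbitals to open with, once the two molecules have names: partner A is `[O-:8][N+:4]#[C:9]C(F)(F)F`, which bears N4, O8 and C9, and partner B is `CC[C:2](=[O:1])C(F)F`, which bears O1 and C2. Partner A has the HOMO of partner A at -8.3 eV at B3LYP-D3(BJ)/def2-SVP and the LUMO of partner A at -0.9 eV at B3LYP-D3(BJ)/def2-SVP. Partner B has the HOMO of partner B at -7.5 eV at B3LYP-D3(BJ)/def2-SVP and the LUMO of partner B at -1.4 eV at B3LYP-D3(BJ)/def2-SVP. Which pairing of a filled orbital with an empty one has the narrower spacing? The gap from the HOMO of partner B to the LUMO of partner A at B3LYP-D3(BJ)/def2-SVP, 6.6 eV, is smaller than the gap from the HOMO of partner A to the LUMO of partner B at B3LYP-D3(BJ)/def2-SVP, 7.0 eV.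

Now the drawing: `FC(F)(F)[C:9]#[N+:4][O-:8].CC[C:2](C(F)F)=[O:1]>>CC[C@@:2]1(C(F)F)[O:8][N:4]=[C:9](C(F)(F)F)[O:1]1`. The step drawn here, read from left to right, is a 1,3-dipolar cycloaddition of a nitrile oxide to a carbonyl group.

Reading the atoms on the left, N4 carries a formal positive charge and O8 a formal negative one. C9 carries the trifluoromethyl group. On the other molecule, C2 bears an ethyl group and a difluoromethyl group, and it is double-bonded to O1. Two bonds have to form, C9-O1 and O8-C2, and a five-membered ring closes through O8, N4, C9, O1 and C2. The product has no formal charges. O1-C2 drops to a single bond. C9-N4 is drawn triple on the left and double on the right. Open questions: how long are the new contacts at the saddle point, does either one stand further along, and how much does the old bonding change there?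

The transition state is a ring of five atoms, with lengths of 1.93 Å for C9-O1 and 2.21 Å for O8-C2 at the transition state. The finished ring has C9-O1 measuring 1.35 Å at the product end of the path and O8-C2 measuring 1.44 Å. A note on terms: by bond order is meant the Wiberg bond order in the IAO basis, by charge the IAO charge, at B3LYP-D3(BJ)/def2-SVP. The new contacts carry a C9-O1 bond order of 0.32 at the transition state and an O8-C2 bond order of 0.25. The old framework stands at a C9-N4 bond order of 2.13, an O1-C2 bond order of 1.55 and an O8-N4 bond order of 1.37. Next, progress: the two forming bonds have made 29% of their change in bond order on average, and C9-O1 and O8-C2 are about equally far along at the transition state. Where on the path does this point lie? The transition state is early, and the path has a single stage. Has charge crossed between the molecules at this point? The optimised structure has a net charge of 0.02 e on partner A at the transition state and a net charge of -0.02 e on partner B at the transition state.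

On to energies: what follows is free energy (harmonic, 1 atm) at ωB97M-V/def2-TZVP on geometries from B3LYP-D3(BJ)/def2-SVP in the gas phase, with each barrier counted from the separated molecules, wherever nothing else is named. What does it cost to bend each partner into shape? The electronic distortion energy of partner B at B3LYP-D3(BJ)/def2-SVP in the gas phase, 5.4 kcal/mol, is smaller than that of partner A, 24.8 kcal/mol. Against that cost stands an electronic interaction energy of -19.8 kcal/mol between the two distorted partners at the transition state at B3LYP-D3(BJ)/def2-SVP in the gas phase. How high is the climb? The calculation gives a barrier of 27.6 kcal/mol at ωB97M-V/def2-TZVP//B3LYP-D3(BJ)/def2-SVP in the gas phase, in free energy (harmonic, 1 atm), above the separated molecules. And where does the step end? It closes with a -25.1 kcal/mol reaction energy at ωB97M-V/def2-TZVP//B3LYP-D3(BJ)/def2-SVP in the gas phase, in free energy (harmonic, 1 atm), between the separate, relaxed molecules of the two sides.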